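In `C[CH2:10]/[C:3](C(F)(F)F)=[CH:8]\[CH:5]=[CH:6]/[CH:4]=[CH2:11]>>C/[CH:10]=[C:3](C(F)(F)F)/[CH:8]=[CH:5]\[CH:6]=[CH:4]/[CH3:11]`, H10-C11 forms. H10-C10 breaks.

The step drawn here, read from left to right, is a [1,7]-sigmatropic hydrogen shift.

What is the reactant? It is an open carbon chain with three conjugated double bonds as drawn: C3-C8, C5-C6 and C4-C11. The single bonds C8-C5 and C6-C4 link them.

Which atom gives up the hydrogen? C10 is a saturated carbon joined to C3 by a single bond. It carries H10, a second hydrogen and a methyl group.

Which atom receives it? C11 is the methylene end of the chain, doubly bonded to C4, and it carries two hydrogens of its own. Five carbons lie between C10 and C11: C3, C8, C5, C6 and C4.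

What sits on those five carbons? C3 bears the trifluoromethyl group. C8, C5, C6 and C4 each bear one hydrogen and no other substituent.

How do the carbon-carbon bonds change? C10-C3 rises to a double bond, C8-C5 rises to a double bond, and C6-C4 rises to a double bond. C3-C8 drops to a single bond, C5-C6 drops to a single bond, and C4-C11 drops to a single bond.

What is new in the product? C11 is now a methyl end that carries the former H10. C10 now bears its methyl group and a single hydrogen.

B3LYP-D3(BJ)/def2-SVP, gas phase, for energies, geometries and harmonic frequencies alike; in this class one molecule passes through the saddle point, and both barriers count from the reactant at its lowest located minimum.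

Zero-point energy is what a molecule's vibrations keep at absolute zero; a barrier takes in its change from starting point to saddle point.

22.6 kcal/mol in electronic energy, 19.9 kcal/mol with zero-point energy: a correction of -2.7 kcal/mol.

Four in five of 333 counted reactions of the class show a correction from -3.0 kcal/mol to -2.2 kcal/mol, median -2.6 kcal/mol.

Taking 2.6 kcal/mol off the electronic barrier of each of these reactions gave the one with zero-point energy to within 0.4 kcal/mol in at least four cases in five: the margin to keep.

22.6 kcal/mol less 2.6 kcal/mol leaves 20.0 kcal/mol; computed: 19.9 kcal/mol; the gap, 0.1 kcal/mol, lies inside the margin.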